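`CC(=O)N(C)[CH2:7][CH2:1][Se@@:8](C)=[O:3]`

Selenium Se8 in `CC(=O)N(C)[CH2:7][CH2:1][Se@@:8](C)=[O:3]` carries a methyl group and the oxygen O3, and it is bonded to the methylene carbon C1. Next to C1 stands C7, which bears an amide nitrogen with a methyl group and an acetyl group. The step as drawn is `CC(=O)N(C)[CH2:7][CH2:1][Se@@:8](C)=[O:3]>>CC(=O)N(C)[CH:7]=[CH2:1].C[Se:8][OH:3]`. The step drawn here, read from left to right, is a selenoxide syn elimination. As drawn, H7-O3 forms, H7-C7 and C1-Se8 break, C7-C1 rises to a double bond, and Se8-O3 drops to a single bond.

The forecaster reasoned that the polarized selenium-oxygen bond would make the oxygen basic enough to pull a proton. It reasoned that a weak, long carbon-selenium bond would cost little to cleave. The forecaster thought that C7 would take on carbanion-like character as the proton leaves. A nitrogen lone pair next to that carbon should be unhelpful, and the acyl group on nitrogen should temper the effect. The forecaster concluded that the barrier should sit a little above that of a plain alkyl chain. The forecaster expected the carbon-selenium and carbon-hydrogen bonds lost to roughly balance the carbon-carbon pi bond and oxygen-hydrogen bond gained. It reasoned that conjugation of the new double bond with the amide nitrogen should tip the balance toward the products. The step as a whole would then release energy.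

The level is ωB97M-V/def2-TZVP//B3LYP-D3(BJ)/def2-SVP in the gas phase and the energies are given in electronic energy, unless something else is named; a barrier is counted from the reactant at its lowest located minimum. The calculation finds a barrier of 24.9 kcal/mol in electronic energy above the reactant at its lowest located minimum at ωB97M-V/def2-TZVP//B3LYP-D3(BJ)/def2-SVP in the gas phase. The blind forecast of 19.0 kcal/mol for the barrier in electronic energy above the reactant at its lowest located minimum at ωB97M-V/def2-TZVP//B3LYP-D3(BJ)/def2-SVP in the gas phase was 5.9 kcal/mol too low.

A barrier also depends on where the count starts. The minimum at the reactant end of the path offers a starting point of its own, and from it the path has a barrier of 24.9 kcal/mol in electronic energy above the minimum at the reactant end of the path at ωB97M-V/def2-TZVP//B3LYP-D3(BJ)/def2-SVP in the gas phase.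

The next question is the level of theory. Keeping the structures of the saddle point and of the minima on both sides as B3LYP-D3(BJ)/def2-SVP gave them, the barrier in electronic energy above the reactant at its lowest located minimum in the gas phase is 18.0 kcal/mol at B3LYP-D3(BJ)/def2-SVP, 21.2 kcal/mol at B3LYP-D3(BJ)/6-31G(d), 22.7 kcal/mol at M06-2X/6-31G(d), 18.8 kcal/mol at PBE0-D3(BJ)/def2-SVP and 24.9 kcal/mol at ωB97M-V/def2-TZVP. Three of these levels can be set one at a time against the level of the geometry. The first keeps the functional and replaces the basis set. Set against B3LYP-D3(BJ)/def2-SVP, B3LYP-D3(BJ)/6-31G(d)//B3LYP-D3(BJ)/def2-SVP raises the barrier, counted from the reactant at its lowest located minimum, by 3.2 kcal/mol, both in electronic energy in the gas phase. The second replaces both. Set against B3LYP-D3(BJ)/def2-SVP, M06-2X/6-31G(d)//B3LYP-D3(BJ)/def2-SVP raises the barrier, counted from the reactant at its lowest located minimum, by 4.7 kcal/mol, both in electronic energy in the gas phase. The third keeps the basis set and replaces the functional. Set against B3LYP-D3(BJ)/def2-SVP, PBE0-D3(BJ)/def2-SVP//B3LYP-D3(BJ)/def2-SVP moves the barrier, counted from the reactant at its lowest located minimum, by 0.8 kcal/mol, which counts as about the same, both in electronic energy in the gas phase.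

Solvent models come last, two for each of two solvents. Going from the gas phase to a conductor-like polarizable continuum model of acetonitrile at B3LYP-D3(BJ)/def2-SVP, in electronic energy, raises the barrier, counted from the reactant at its lowest located minimum, by 4.6 kcal/mol, and going from the gas phase to the SMD (solvation model based on density) continuum model of acetonitrile at B3LYP-D3(BJ)/def2-SVP, in electronic energy, raises the barrier, counted from the reactant at its lowest located minimum, by 4.0 kcal/mol. The second solvent receives the same two treatments. Going from the gas phase to a conductor-like polarizable continuum model of toluene at B3LYP-D3(BJ)/def2-SVP, in electronic energy, raises the barrier, counted from the reactant at its lowest located minimum, by 2.4 kcal/mol, and going from the gas phase to the SMD (solvation model based on density) continuum model of toluene at B3LYP-D3(BJ)/def2-SVP, in electronic energy, raises the barrier, counted from the reactant at its lowest located minimum, by 1.9 kcal/mol.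

What remains is where the step leads. The path has a reaction energy of -8.2 kcal/mol in electronic energy between the minima at the two ends of the path at ωB97M-V/def2-TZVP//B3LYP-D3(BJ)/def2-SVP in the gas phase. The same path has a reaction energy of -13.1 kcal/mol in electronic energy between the minima at the two ends of the path at B3LYP-D3(BJ)/def2-SVP in the gas phase. The separated products have a reaction energy of -4.8 kcal/mol in electronic energy between the separate, relaxed molecules of the two sides at ωB97M-V/def2-TZVP//B3LYP-D3(BJ)/def2-SVP in the gas phase. The blind forecast of -6.0 kcal/mol for the reaction energy in electronic energy between the separate, relaxed molecules of the two sides at ωB97M-V/def2-TZVP//B3LYP-D3(BJ)/def2-SVP in the gas phase was 1.2 kcal/mol too low, which counts as a hit.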